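Which bonds have to be made and broken in `O=[C:6]1[C:3](=O)[C@H:2](O)[NH:9]1>>O=[C:3]=[CH:2]O.O=[C:6]=[NH:9]`? What is called its class here: steps of two public data sets, computed anew, whose bonds form, break and change in order between the same elements and in the same pattern as this one's. Start with the molecule on the left of the arrow. It is a four-membered lactam ring of C2, C3, C6 and N9. N9 carries one hydrogen and is bonded to C2 and to C6. C6 is the amide carbonyl carbon, and its ring neighbour C3 is a ketone carbonyl carbon, so the two carbonyl groups are joined directly through the bond C6-C3. C2 is the one saturated carbon of the ring: it bears a hydroxyl group and a hydrogen, and it is the stereocentre of the molecule.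

What does the step do to this ring? You can read the answer off the two sides of the arrow. Two bonds break, C6-C3 and C2-N9, and they are opposite edges of the ring. Between atoms that were unbonded, no bond forms. C2-C3 rises to a double bond, and N9-C6 rises to a double bond.

Which two molecules leave? One holds C2 and C3: it is hydroxyketene, `O=[C:3]=[CH:2]O`, where C3 keeps its oxygen and C2 keeps its hydroxyl group and its hydrogen. The other holds C6 and N9: it is isocyanic acid, `[NH:9]=[C:6]=O`, where C6 keeps its oxygen and N9 keeps its hydrogen. And the saddle point between these two ends? There the reacting atoms C2, C3, C6 and N9 form a ring of four atoms.

Electronic energies in the gas phase, barriers from the minimum at the reactant end of the path; both levels on geometries from B3LYP-D3(BJ)/def2-SVP. This step's barrier reads 56.7 kcal/mol at B3LYP/def2-SVP and 56.3 kcal/mol at B3LYP-D3(BJ)/def2-SVP, a move by -0.4 kcal/mol. Eight of ten of the 85 steps of its class computed alike show a move between -0.8 kcal/mol and +0.1 kcal/mol, with a median of -0.5 kcal/mol: this step lies inside that span. Between B3LYP/def2-SVP and B3LYP-D3(BJ)/def2-SVP the class's median move is small, -0.5 kcal/mol: on a next step of this class computed alike it is the allowance that counts: 0.6 kcal/mol around the barrier at B3LYP/def2-SVP with the median added, as in eight of ten or more of these steps. This step's own sum, 56.2 kcal/mol, misses its barrier at B3LYP-D3(BJ)/def2-SVP by 0.1 kcal/mol: within the allowance; without the median added the miss is 0.4 kcal/mol; this step is itself among the 85 steps counted.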